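Which bonds change in `[C:7]1(CC2(CC1)CCCCCC2)C(O)=O.O(C(=O)[CH:2]=[CH2:6])C>>[C@@:7]1([CH2:6][CH:2]C(OC)=O)(CC2(CC1)CCCCCC2)C(O)=O`? C7-C6 forms. C6-C2 becomes single. I see no bond that breaks. That is my list, and I commit to it.

Now the atoms around those bonds. In the substrate, C7 carries the carboxylic acid group and two ring carbons, and no hydrogen is drawn on it. That ring has five members, and a spiro carbon joins it to a seven-membered ring. In the methyl acrylate, C6 is the bare methylene end. C2 bears the ester group and one hydrogen. In the product, C7 has four carbon neighbours. C2 is drawn as a carbon radical beside the ester group.

The step is an addition of a carbon radical to an alkene bearing an acceptor group.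

Two questions are open. How far apart are C7 and C6 in the transition structure? How much has C6-C2 stretched there? I take the new bond now. The computation finds C7-C6 at 2.19 Å at the saddle point, next to a C7-C6 distance of 1.56 Å at the product end.

On to the other bond. For C6-C2 I line up three pictures: a C6-C2 distance of 1.33 Å at the reactant end, a C6-C2 distance of 1.36 Å at the saddle and a C6-C2 distance of 1.48 Å at the product end of the path.

I need energies now. For these, gas-phase free energy (Grimme's treatment of low modes, at 298 K and 1 atm) is meant, counted from the partners' complex. A neural network potential named OrbMol v2 produced the energies and structures.

How high is the climb? I write down a 10.7 kcal/mol barrier. And what is the balance of the step? It comes out as a reaction energy of -8.7 kcal/mol between the two end minima. Just one starting conformer and arrangement of the partners was followed. The potential approximates ωB97M-V/def2-TZVPD.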